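Trimethylsiloxy member: `C[Si](C)(C)O/[C:5](=[CH:3]/[O:7][C:4](C)=O)[C:9](C)=[O:2]>>C[Si](C)(C)O/[C:5]([CH:3]=[O:7])=[C:9](\C)[O:2][C:4](C)=O`. Trimethylsilyl member: `C[Si](C)(C)/[C:5](=[CH:3]/[O:7][C:4](C)=O)[C:9](C)=[O:2]>>C[Si](C)(C)/[C:5]([CH:3]=[O:7])=[C:9](\C)[O:2][C:4](C)=O`.

The two reactions shown share their class: either one, taken from left to right as drawn, is a 1,5-shift of an acyl group between the two oxygens of an enol ester of a 1,3-dicarbonyl compound.

The one change between the two: the group on C5 is trimethylsiloxy in the trimethylsiloxy member, joined to C5 through its oxygen, and trimethylsilyl in the trimethylsilyl member, with silicon straight on C5. The rest of this account goes for both members. Left-hand side: an enol ester. C5 is double-bonded to C3, C3 carries O7, and O7 carries the acyl carbon C4. C5 also bears the ketone carbon C9, with its methyl and its carbonyl oxygen O2. Right-hand side: C3 and O7 make an aldehyde, C5 is double-bonded to C9, and C9 carries its methyl and O2, with C4 on O2. New on the right is O2-C4; gone is O7-C4. C3-O7 rises to a double bond and C9-C5 rises to a double bond, while O2-C9 drops to a single bond and C5-C3 drops to a single bond. On each side the changed group sits directly on C5, an atom whose bonds change. O7 and O2, the oxygens of the bonds to C4, lie further off, with C3 and C9 standing between them and C5.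

Which member has the lower, that is the more negative, reaction energy is said only for differences above 1.0 kcal/mol; the four numbers rest on the structures optimised in the gas phase; one definition serves both members: right-hand side less left-hand side, taken between the reactant and the product, each at its lowest located minimum; the level B3LYP-D3(BJ)/def2-SVP and electronic energy are common to the four reaction energies.

The trimethylsiloxy member's reaction energy in the gas phase amounts to 1.1 kcal/mol, the trimethylsilyl member's to 7.9 kcal/mol; the two differ by 6.8 kcal/mol, with the trimethylsiloxy member the lower.

Taken in a conductor-like polarizable continuum model of toluene, the reaction energy is 1.2 kcal/mol in the trimethylsiloxy member's case and 7.7 kcal/mol in the trimethylsilyl member's; the trimethylsiloxy member's reaction energy is the lower of the two, by 6.5 kcal/mol.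

Run the trimethylsilyl member's reaction forwards and the trimethylsiloxy member's backwards, on paper: the energy of that exchange is the trimethylsilyl member's reaction energy less the trimethylsiloxy member's.

From the gas phase to the conductor-like model of toluene, +0.1 kcal/mol is the shift of the trimethylsiloxy member's reaction energy and -0.2 kcal/mol that of the trimethylsilyl member's; that takes the difference from +6.8 kcal/mol to +6.5 kcal/mol: a change of 0.3 kcal/mol.

For 292 pairs from 222 reactions of the class, by size, reaction energies shift by 0.1 kcal/mol in the median and differences change by 0.2 kcal/mol; eight in ten differences change by no more than 0.4 kcal/mol; ranking is possible in the gas phase for 76 pairs: in the conductor-like model of toluene the ranking comes out the same in 63, opposite in none, too close to call in 13; this pair is part of that count.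

For one more pair from the class, the difference in the gas phase serves as the estimate in the conductor-like model of toluene, to within 0.4 kcal/mol eight times out of ten; of the 76 ranked pairs the ranking survives in 63; for a single reaction energy the median shift, 0.1 kcal/mol, is not above the 0.2 kcal/mol by which a difference changes; the counts compare one setting with the other and give no verdict on the continuum model.

For this pair the rule is off by 0.3 kcal/mol, a miss within the 0.4 kcal/mol that covers eight pairs in ten; the ranking is the same both times: the trimethylsiloxy member lies lower in the gas phase and in the conductor-like model of toluene.

How often such an estimate holds was counted on some computed cases of the class; for further cases it may hold less often.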